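In the nitrile imine `CC[C:7]#[N+:2][N-:8]C` an ethyl group sits on C7 and a methyl group sits on N8, with N2 standing between them. As drawn, N2 carries the positive formal charge and N8 the negative one. The alkyne `c1coc([C:9]#[CH:3])n1` carries a hydrogen on C3 and an oxazole ring on C9, attached through the ring carbon that lies between the ring oxygen and the ring nitrogen. The whole change, as drawn for the ethyl member, is `CC[C:7]#[N+:2][N-:8]C.c1coc([C:9]#[CH:3])n1>>CC[c:7]1[n:2][n:8](C)[c:9](-c2ncco2)[cH:3]1`. Two bonds form, C7-C3 and N8-C9, and the atoms C7, N2, N8, C9 and C3 close into the five-membered pyrazole ring of `CC[c:7]1[cH:3][c:9](-c2ncco2)[n:8](C)[n:2]1`. In that product the methyl-bearing N8 is bonded to C9, which keeps the oxazole ring, and the hydrogen-bearing C3 stands between C9 and C7.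

Across the series the alkyne stays as it is, and so does the methyl group on N8. The one position that varies is the group on C7, the atom that takes up the new bond to C3. Besides the ethyl compound there are three further dipoles: `C[N-:8][N+:2]#[C:7]c1ccc(F)cc1` with a 4-fluorophenyl group, `C[N-:8][N+:2]#[C:7]C(C)(C)C` with a tert-butyl group and `C[N-:8][N+:2]#[C:7]c1ccc([N+](=O)[O-])cc1` with a 4-nitrophenyl group. The drawn structures fall into two pairs. In the ethyl and tert-butyl members a saturated carbon is bonded to C7: a methylene carbon in the first, a carbon carrying three methyl groups in the second. In the 4-fluorophenyl and 4-nitrophenyl members a carbon of a benzene ring is bonded to C7, and the fluorine or the nitro group stands at the ring position opposite that carbon.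

The forecaster reasoned that the group on C7 would set the barrier in three ways: through the conjugation it offers the dipole, through the energy of the dipole's occupied frontier orbital, and through the room it takes up where the new bond to C3 must form. With no conjugating group on C7, the two alkyl dipoles were expected to be electron-rich and unstabilised, with a high occupied frontier orbital and a ready attack on the alkyne. The small ethyl group should give the lowest barrier. The forecaster expected the three methyl groups of the tert-butyl member to press on the incoming alkyne as C7 bends toward C3, and that would lift its barrier above that of ethyl. Even so, that barrier should stay below those of the two aryl members, because the dipole would remain unconjugated. A ring on C7 was expected to delocalise the dipole. The forecaster reasoned that this conjugation would stabilise the reactant and be partly lost on the way to the transition state, and that both aryl barriers would thereby come out above the alkyl ones. The fluorine was thought to be a weak perturbation. The forecaster argued that the nitro group would draw electron density out of the dipole and lower its occupied frontier orbital, and that the match with this alkyne would weaken. The 4-nitrophenyl member should then have the highest barrier of the four, with the 4-fluorophenyl member expected between it and the alkyl members.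

The next question is how high the four barriers stand. The setting, unless another is named: electronic energy, ωB97M-V/def2-TZVP//B3LYP-D3(BJ)/def2-SVP, the gas phase, with a barrier measured from the separated molecules. The blind forecast that the barriers would rise in the order the ethyl member, the tert-butyl member, the 4-fluorophenyl member and the 4-nitrophenyl member does not hold: in rising order of the barrier in electronic energy above the separated molecules at ωB97M-V/def2-TZVP//B3LYP-D3(BJ)/def2-SVP in the gas phase: the 4-nitrophenyl member, 3.8 kcal/mol, and the tert-butyl member, 4.0 kcal/mol, and the ethyl member, 4.6 kcal/mol, about the same; the 4-fluorophenyl member, 5.7 kcal/mol. The spread over the four members comes to a range of 1.9 kcal/mol between the lowest and the highest value of the barrier in electronic energy above the separated molecules at ωB97M-V/def2-TZVP//B3LYP-D3(BJ)/def2-SVP in the gas phase in the series.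

Which other quantity changes from member to member? The reaction energy is the next one to look at. In rising order of the reaction energy in electronic energy between the separate, relaxed molecules of the two sides at ωB97M-V/def2-TZVP//B3LYP-D3(BJ)/def2-SVP in the gas phase: the 4-nitrophenyl member, -122.7 kcal/mol; the 4-fluorophenyl member, -119.6 kcal/mol, and the tert-butyl member, -118.8 kcal/mol, and the ethyl member, -118.6 kcal/mol, about the same.

The geometry of the saddle point comes next, read as the distance across each new bond. The optimised structures have 2.27 Å for C7-C3 and 2.66 Å for N8-C9 at the transition state of the ethyl member, beside 2.27 Å for C7-C3 and 2.65 Å for N8-C9 at the transition state of the 4-fluorophenyl member. With the tert-butyl and 4-nitrophenyl groups on C7, they have 2.28 Å for C7-C3 and 2.63 Å for N8-C9 at the transition state of the tert-butyl member and 2.26 Å for C7-C3 and 2.63 Å for N8-C9 at the transition state of the 4-nitrophenyl member.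

The progress of each new bond can also be read on a second scale, and bond orders are Wiberg bond orders in the IAO basis, at B3LYP-D3(BJ)/def2-SVP. C7-C3 stands at 18% of its change in bond order at the transition state of the ethyl member, and N8-C9 stands at 9% of its change in bond order. Turning to the 4-fluorophenyl group, C7-C3 stands at 18% of its change in bond order at the transition state of the 4-fluorophenyl member, and N8-C9 stands at 10% of its change in bond order. In the tert-butyl case, C7-C3 stands at 17% of its change in bond order at the transition state of the tert-butyl member, and N8-C9 stands at 10% of its change in bond order. With the 4-nitrophenyl group on C7, C7-C3 stands at 18% of its change in bond order at the transition state of the 4-nitrophenyl member, and N8-C9 stands at 10% of its change in bond order. As for the position of the saddle point along the path, the transition state is early in all four members.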